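`[Pd+:2](<-[P:1](c1ccccc1)(c1ccccc1)c1ccccc1)(<-[OH:5][B-:4](O)(O)[c:6]1ccc(F)cc1)[c:3]1[nH]c(cc1-c1ccc(cc1)OC)C(=O)OCC`

Next to Pd2 sit the phosphorus P1, the pyrrole carbon C3 and the hydroxyl oxygen O5, and we write the whole step on the board: `[Pd+:2](<-[P:1](c1ccccc1)(c1ccccc1)c1ccccc1)(<-[OH:5][B-:4](O)(O)[c:6]1ccc(F)cc1)[c:3]1[nH]c(cc1-c1ccc(cc1)OC)C(=O)OCC>>[Pd:2]([c:3]1[nH]c(C(OCC)=O)cc1-c1ccc(OC)cc1)(<-[OH:5][B:4](O)O)([c:6]1ccc(F)cc1)<-[P:1](c1ccccc1)(c1ccccc1)c1ccccc1`. The step is a transmetalation from a bound boronate. Around the pyrrole ring we read a hydrogen on nitrogen, an ethyl ester on the carbon at the far side of that nitrogen, and a methoxyphenyl group on the carbon beside C3. B4 holds O5, further hydroxyl groups and a fluorophenyl ring through C6, and the drawing places a positive charge on Pd2 and a negative charge on B4. A neural network potential, OrbMol v2, supplied both geometries and energies. P1 belongs to triphenylphosphine.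

Which group moves from boron to the metal? The bond Pd2-C6 is completed, and C6-B4 is lost. Where does the moving carbon stand before anything happens? The drawing leaves it out, but C6 bridges B4 and Pd2 from the start. How do the bonds at C6 trade places? At the outset Pd2-C6 is 2.31 Å, at the top 2.12 Å, at the finish 2.04 Å. At the outset C6-B4 is 1.65 Å, at the top 2.03 Å. Does O5 keep its hold on the metal on the way up? Pd2-O5 goes from 2.11 Å at the outset to 2.14 Å at the top. What happens at boron as it gives up the ring? The sum of the three oxygen-boron-oxygen angles at B4 is 329° at the outset, 344° at the top and 360° at the finish. B4-O5 goes from 1.56 Å at the outset to 1.48 Å at the top and to 1.40 Å at the finish. How do the groups arrange themselves around Pd2? At the top C6 stands opposite P1, and O5 opposite C3. The angle C3-Pd2-C6 goes from 103° at the outset to 90° at the top and to 84° at the finish. The angle P1-Pd2-C6 goes from 177° at the top to 173° at the finish. The potential was trained to reproduce ωB97M-V/def2-TZVPD.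

With the shapes on the board, we turn to the energies. The measure is electronic energy in the gas phase, the zero the first minimum, where nothing else is named. The step costs an 11.6 kcal/mol barrier in electronic energy. Only one starting conformer was followed. The same top carries a barrier of 10.7 kcal/mol in free energy at 298 K, low modes after Grimme. Counted from the start, the final form is 5.2 kcal/mol lower in electronic energy, and in free energy at 298 K the end lies at -5.9 kcal/mol against the start. The profile then leaves 16.8 kcal/mol in electronic energy for the reverse step. This is one step of the cycle, from a complex taken as formed.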